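On seeing `N#CC[C:9](CC#N)=[S+:3][O-:8].c1coc([C:6]#[CH:5])n1>>N#CC[C:9]1(CC#N)[S:3][O:8][CH:5]=[C:6]1c1ncco1`, the forecaster thought at once of the sulfine as a unit with end atoms C9 and O8 spanning the sulfur.

As drawn, C9 carries two cyanomethyl arms and a double bond to S3, and S3 carries O8, with a formal plus on sulfur and a formal minus on oxygen. On the other side, C5 is the terminal carbon of a triple bond, and C6 holds the oxazole ring. In the product a five-membered ring closes through C9, S3, O8, C5 and C6, with the oxazole ring still on C6 and both arms still on C9. Two bonds form, C9-C6 and O8-C5, and C9-S3 drops to a single bond. C6-C5, a triple bond as drawn, is a double bond in the product.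

As drawn, from left to right, this step is a 1,3-dipolar cycloaddition of a sulfine (a thiocarbonyl oxide) to an alkyne. Partner A is `N#CC[C:9](CC#N)=[S+:3][O-:8]`, which bears S3, O8 and C9, and partner B is `[CH:5]#[C:6]c1ncco1`, which bears C5 and C6.

The forecaster reasoned that the cyano groups would draw electron density from C9 and leave the nucleophilic character on O8. It reasoned that the oxazole ring would make C5 the nucleophilic end of the alkyne and C6 the better site for positive character. It mistakenly held that those polarities should pair C9 with C6 and O8 with C5, when they would pair C9 with C5 and O8 with C6. The forecaster argued that a bond between two substituted carbons would be the more developed interaction. It expected C9-C6 to stand clearly shorter than O8-C5 at the transition state. For the energy, the forecaster reasoned that the free energy would carry a large penalty for bringing two molecules together. The forecaster reasoned that the barrier would also reflect a partner A of no special activation and a partner B of fairly reluctant character. The forecaster concluded that an exergonic ring closure would have a central transition state.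

The calculation locates a saddle point, a structure with a single imaginary frequency of 429i cm-1. The carbon-carbon contact comes next, with C9-C6 measuring 2.41 Å at the transition state. The forecast of 2.25 Å for C9-C6 was 0.16 Å too short. On the oxygen side the structure has O8-C5 measuring 1.99 Å. The forecast of 2.50 Å for O8-C5 was 0.51 Å too long. The finished ring has C9-C6 measuring 1.52 Å at the product end of the path and O8-C5 measuring 1.34 Å.

For the bonds themselves, charges are IAO charges and bond orders are Wiberg bond orders in the IAO basis, at B3LYP-D3(BJ)/def2-SVP. The new bonds show a C9-C6 bond order of 0.26 at the transition state and an O8-C5 bond order of 0.37. The bonds of the old framework show a C9-S3 bond order of 1.36, a C6-C5 bond order of 2.38 and an S3-O8 bond order of 1.14. C9-C6 stands at 27% of its change in bond order, and O8-C5 stands at 32% of its change in bond order. On average the two forming bonds stand at 29% of their change in bond order. Between the two, the calculation has a synchronicity of 0.92 at the transition state, and at the transition state, O8-C5 and C9-C6 are about equally far along. In the imaginary mode the motion divides between them: C9-C6 makes up 43% of the stretching of the two forming bonds in the imaginary mode, and O8-C5 makes up 57% of the stretching of the two forming bonds in the imaginary mode. Along the path the bonds change in one stage. The blind forecast that the transition state would be central does not hold: the saddle point is early.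

Then the orbitals of the two molecules. Partner A brings the HOMO of partner A at -7.6 eV at B3LYP-D3(BJ)/def2-SVP and the LUMO of partner A at -3.0 eV at B3LYP-D3(BJ)/def2-SVP. Partner B brings the HOMO of partner B at -6.8 eV at B3LYP-D3(BJ)/def2-SVP and the LUMO of partner B at -1.3 eV at B3LYP-D3(BJ)/def2-SVP. Across the pair, the gap from the HOMO of partner A to the LUMO of partner B at B3LYP-D3(BJ)/def2-SVP, 6.3 eV, is larger than the gap from the HOMO of partner B to the LUMO of partner A at B3LYP-D3(BJ)/def2-SVP, 3.8 eV.

The energy of the step remains. Barriers are counted from the separated molecules; unless something else is named they are given in free energy (low modes after Grimme, 1 atm), in the gas phase, at ωB97M-V/def2-TZVP//B3LYP-D3(BJ)/def2-SVP. Getting the partners into shape has its price: the electronic distortion energy of partner B at B3LYP-D3(BJ)/def2-SVP in the gas phase, 11.7 kcal/mol, is smaller than that of partner A, 14.4 kcal/mol. Against that stands an electronic interaction energy of -20.3 kcal/mol between the two distorted partners at the transition state at B3LYP-D3(BJ)/def2-SVP in the gas phase. The whole step has a reaction energy in free energy (low modes after Grimme, 1 atm) between the separate, relaxed molecules of the two sides at ωB97M-V/def2-TZVP//B3LYP-D3(BJ)/def2-SVP in the gas phase that comes to -42.5 kcal/mol. The saddle point stands at a 5.9 kcal/mol barrier in electronic energy above the separated molecules at B3LYP-D3(BJ)/def2-SVP in the gas phase. Next comes a 32.3 kcal/mol barrier in free energy (low modes after Grimme, 1 atm) above the separated molecules at ωB97M-V/def2-TZVP//B3LYP-D3(BJ)/def2-SVP in the gas phase. The blind forecast of 27.0 kcal/mol for the barrier in free energy (low modes after Grimme, 1 atm) above the separated molecules at ωB97M-V/def2-TZVP//B3LYP-D3(BJ)/def2-SVP in the gas phase was 5.3 kcal/mol too low.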